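Look first at what sits around the reacting atoms in `c1ccc(O[C:3]2=[CH:1][C@@H:7]3CC[C@H:9]2[C:8]3=[O:6])cc1`. The carbonyl carbon C8, with its oxygen O6, is a bridge of one carbon between the bridgeheads C7 and C9. On one side of it runs a bridge of two saturated carbons, on the other the double bond C1-C3, and C3 carries a phenoxy group. Which bonds must go? C7-C8 breaks and C9-C8 breaks, C8-O6 rises to a triple bond, and carbon monoxide leaves as `[C-]#[O+]`. In what remains, C7-C1 rises to a double bond, C3-C9 rises to a double bond, and C1-C3 drops to a single bond. You end with the diene `[CH:7]1=[CH:1][C:3](Oc2ccccc2)=[CH:9]CC1`, the phenoxy group still on C3.

What would you say about the energies from the drawing alone? The forecaster reasoned that the double bond already in place would ease the departure of carbon monoxide. It thought that the phenoxy group should help the emerging diene a little. It also reasoned that stretching two carbon-carbon bonds at once would keep the barrier from being trivial. For the reaction energy, the forecaster argued that opening the pinched bicycle and making a conjugated diene beside a very stable small molecule should release energy.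

Now the numbers, and a convention comes with them: what follows is electronic energy at ωB97M-V/def2-TZVP on geometries from B3LYP-D3(BJ)/def2-SVP in the gas phase wherever nothing else is named, with each barrier counted from the reactant at its lowest located minimum. For the climb to the saddle point the calculation finds a barrier of 37.6 kcal/mol in electronic energy above the reactant at its lowest located minimum at ωB97M-V/def2-TZVP//B3LYP-D3(BJ)/def2-SVP in the gas phase. On that height, the blind forecast of 32.0 kcal/mol for the barrier in electronic energy above the reactant at its lowest located minimum at ωB97M-V/def2-TZVP//B3LYP-D3(BJ)/def2-SVP in the gas phase was 5.6 kcal/mol too low. The blind forecast of -16.0 kcal/mol for the reaction energy in electronic energy between the separate, relaxed molecules of the two sides at ωB97M-V/def2-TZVP//B3LYP-D3(BJ)/def2-SVP in the gas phase was 22.8 kcal/mol too low.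

From where else can you count? The path itself ends in a minimum on the reactant side, and from there you get a barrier of 36.1 kcal/mol in electronic energy above the minimum at the reactant end of the path at ωB97M-V/def2-TZVP//B3LYP-D3(BJ)/def2-SVP in the gas phase.

What do other levels make of the same geometries? Side by side, with the saddle point and the minima on both sides kept as optimised at B3LYP-D3(BJ)/def2-SVP, the barrier in electronic energy above the reactant at its lowest located minimum in the gas phase comes to 33.6 kcal/mol at B3LYP-D3(BJ)/def2-SVP, 33.1 kcal/mol at B3LYP/6-31G(d), 34.9 kcal/mol at M06-2X/def2-TZVP, 38.1 kcal/mol at PBE0-D3(BJ)/def2-TZVP and 37.6 kcal/mol at ωB97M-V/def2-TZVP. Against the geometry's own level, in electronic energy in the gas phase, the change from B3LYP-D3(BJ)/def2-SVP to PBE0-D3(BJ)/def2-TZVP//B3LYP-D3(BJ)/def2-SVP raises the barrier, counted from the reactant at its lowest located minimum, by 4.5 kcal/mol. And in electronic energy in the gas phase, the change from B3LYP-D3(BJ)/def2-SVP to M06-2X/def2-TZVP//B3LYP-D3(BJ)/def2-SVP raises the barrier, counted from the reactant at its lowest located minimum, by 1.4 kcal/mol.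

That leaves the medium. For acetonitrile, going from the gas phase to the SMD (solvation model based on density) continuum model of acetonitrile at B3LYP-D3(BJ)/def2-SVP, in electronic energy, raises the barrier, counted from the reactant at its lowest located minimum, by 2.5 kcal/mol. For toluene, going from the gas phase to the SMD (solvation model based on density) continuum model of toluene at B3LYP-D3(BJ)/def2-SVP, in electronic energy, raises the barrier, counted from the reactant at its lowest located minimum, by 2.1 kcal/mol.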